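`Cc1ccc(/[CH:3]=[CH:9]/[CH2:7][Si:1](F)(F)F)cc1`

Let's begin with what stays the same in both reactions. You have a silicon atom, Si1, bearing three fluorines, on the methylene end C7 of a three-carbon chain, and the double bond lies between C9 and C3. Here is the one reaction, `Cc1ccc(/[CH:3]=[CH:9]/[CH2:7][Si:1](F)(F)F)cc1>>Cc1ccc([C@H:3]([CH:9]=[CH2:7])[Si:1](F)(F)F)cc1`, and here the other, `F[Si:1](F)(F)[CH2:7]/[CH:9]=[CH:3]/C1OCCO1>>F[Si:1](F)(F)[C@@H:3](C1OCCO1)[CH:9]=[CH2:7]`. What happens in each? Si1-C3 forms and Si1-C7 breaks, while C7-C9 rises to a double bond and C9-C3 drops to a single bond. Silicon has moved from one end of the chain to the other.

So what is different? One group only, the group on C3: a 4-methylphenyl in the one reaction, a 1,3-dioxolan-2-yl in the other. Notice where it sits: directly on an atom that gains a bond, at the end of the chain that receives silicon. That leaves you three questions. What does the swap do to the barrier? What do the two silicon bonds look like at each transition state? And where does each reaction end up?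

Take the barrier. Unless something else is named, an energy here is an electronic energy at ωB97M-V/def2-TZVP on geometries from B3LYP-D3(BJ)/def2-SVP in the gas phase, and a barrier is counted from the minimum at the reactant end of the path. With that settled, from the 4-methylphenyl member to the 1,3-dioxolan-2-yl member the barrier in electronic energy above the minimum at the reactant end of the path at ωB97M-V/def2-TZVP//B3LYP-D3(BJ)/def2-SVP in the gas phase goes down by 1.9 kcal/mol, from 47.5 kcal/mol to 45.6 kcal/mol.

Now open up the transition states, and keep one convention in mind: by bond order is meant the Wiberg bond order in the IAO basis, by charge the IAO charge, at B3LYP-D3(BJ)/def2-SVP. The group stands on C3. Start there. How long is Si1-C3 in each member, and what charge does silicon carry? The two members are about the same in the Si1-C3 distance and the charge on Si1, all at the transition state.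

Next comes the bond that is breaking, at the other end of the chain. How long has Si1-C7 stretched? Si1-C7 at the transition state of the 4-methylphenyl member, 2.21 Å, is longer than that bond at the transition state of the 1,3-dioxolan-2-yl member, 2.15 Å. Which silicon bond has come further in the 4-methylphenyl member? At the transition state of the 4-methylphenyl member, Si1-C7 is further along than Si1-C3. And where on the path do these saddle points sit? The transition state is central in both members.

Now the charges on the two ends of the chain. The calculation puts -0.45 e on C7 at the transition state of the 4-methylphenyl member and -0.30 e on C3. Turn to the other reaction and you read -0.47 e on C7 at the transition state of the 1,3-dioxolan-2-yl member and -0.32 e on C3.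

Where does each reaction finish? The reaction energy in electronic energy between the minima at the two ends of the path at ωB97M-V/def2-TZVP//B3LYP-D3(BJ)/def2-SVP in the gas phase for the 4-methylphenyl member, 5.3 kcal/mol, is higher than that for the 1,3-dioxolan-2-yl member, -0.2 kcal/mol.

Does the Si1-C7 distance at the transition state go along with the barrier in this pair? In this pair the lower barrier in electronic energy above the minimum at the reactant end of the path at ωB97M-V/def2-TZVP//B3LYP-D3(BJ)/def2-SVP in the gas phase goes with the shorter Si1-C7 distance at the transition state.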